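Read from its structures, `COC(=O)[N-:8][N+:9](C)=[CH2:7].CC[C:2]#[C:4]C>>CC[C:2]1=[C:4](C)[N:8](C(=O)OC)[N:9](C)[CH2:7]1` carries a methoxycarbonyl group on N8, a methyl group on N9, two hydrogens on C7, an ethyl group on C2 and a methyl group on C4. As drawn, from left to right, this step is a 1,3-dipolar cycloaddition of an azomethine imine to an alkyne.

What stands on the left? One molecule is an open chain of three atoms: the methylene carbon C7 is doubly bonded to N9, which bears the positive charge, and N9 is singly bonded to N8, which bears the negative charge. The other molecule is an unbranched alkyne of five carbons, with C2 and C4 as the two carbons of its triple bond.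

What stands on the right? The product is a single neutral molecule built on a five-membered ring. The ring runs from C2 through C4, N8, N9 and C7 and closes on C2. Neither nitrogen carries a formal charge there.

Which bonds are new, and which are gone? Two bonds form, C7-C2 and N8-C4. Nothing breaks outright as drawn. C7-N9 drops to a single bond. C2-C4 is drawn triple in the alkyne and double in the ring.

The geometries come from B3LYP-D3(BJ)/def2-SVP and stay the same at both levels; reaction energies are differences between the separate, relaxed molecules of the two sides; the energies are electronic, in the gas phase. At M06-2X/def2-TZVP this step's reaction energy is -60.5 kcal/mol; at ωB97M-V/def2-TZVP it is -64.8 kcal/mol; the shift is -4.3 kcal/mol. For this class (137 counted steps), the median shift is -3.2 kcal/mol and eight of ten fall between -4.0 kcal/mol and -2.5 kcal/mol; among those counted, this step lies under that span. Given a further step of the class, its reaction energy at M06-2X/def2-TZVP less 3.2 kcal/mol stands for the one at ωB97M-V/def2-TZVP, give or take 0.8 kcal/mol, as far as that span reaches from the median; what the margin covers is the shift's spread among the counted steps, not the error of either level. On this step: -60.5 kcal/mol less 3.2 kcal/mol gives -63.7 kcal/mol, where ωB97M-V/def2-TZVP gives -64.8 kcal/mol, a gap of 1.1 kcal/mol, outside the margin.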